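The step is drawn as `CS[C:5](=[S:8])[O:1][c:6]1ccc(C2OCCO2)cc1>>CS[C:5]([S:8][c:6]1ccc(C2OCCO2)cc1)=[O:1]`. On the left, C5 carries three groups: a methyl-bearing sulfur, the doubly bonded S8 and the singly bonded O1. O1 joins C5 to C6, a carbon of a six-membered benzene ring. On that ring, the carbon opposite C6 bears a five-membered ring with two oxygen atoms, and neither this ring nor the methyl-bearing sulfur has a bond that changes in the drawing. On the right, S8 stands between C5 and C6, and O1 is a terminal atom on C5. Reading the two sides against each other gives the bond changes: C6-S8 forms and C6-O1 breaks. O1-C5 rises to a double bond, and C5-S8 drops to a single bond. As drawn, from left to right, this step is a 1,3 shift of an aryl group from oxygen to sulfur in O-aryl thiono compounds.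

The saddle point between these two structures and the minima on both sides were optimised at B3LYP-D3(BJ)/def2-SVP in the gas phase. Every other level in this text is a single point on those geometries. How high is the barrier at the geometry's own level? How far does the number differ from one level to another? And what does the reaction energy come to at each level? The setting, unless another is named: electronic energy, B3LYP-D3(BJ)/def2-SVP, the gas phase, with a barrier measured from the reactant at its lowest located minimum.

The shifts come first, taken one functional after another and one basis set after another. Two single points open the series. Set against B3LYP-D3(BJ)/def2-SVP, B3LYP/6-31G(d)//B3LYP-D3(BJ)/def2-SVP moves the barrier, counted from the reactant at its lowest located minimum, by 0.6 kcal/mol: the two values count as about the same; both barriers are in electronic energy in the gas phase. The second of them differs from the first in its basis set alone: set against B3LYP-D3(BJ)/def2-SVP, B3LYP/def2-SVP//B3LYP-D3(BJ)/def2-SVP moves the barrier, counted from the reactant at its lowest located minimum, by 0.3 kcal/mol: the two values count as about the same; both barriers are in electronic energy in the gas phase. Another functional enters with the third single point, and it appears with two basis sets. Set against B3LYP-D3(BJ)/def2-SVP, M06-2X/6-31G(d)//B3LYP-D3(BJ)/def2-SVP raises the barrier, counted from the reactant at its lowest located minimum, by 5.0 kcal/mol; both barriers are in electronic energy in the gas phase. The fourth single point keeps this functional and changes the basis set: set against B3LYP-D3(BJ)/def2-SVP, M06-2X/def2-TZVP//B3LYP-D3(BJ)/def2-SVP raises the barrier, counted from the reactant at its lowest located minimum, by 3.8 kcal/mol; both barriers are in electronic energy in the gas phase. One further functional closes the series, with a single basis set: set against B3LYP-D3(BJ)/def2-SVP, ωB97X-D/def2-TZVP//B3LYP-D3(BJ)/def2-SVP raises the barrier, counted from the reactant at its lowest located minimum, by 2.0 kcal/mol; both barriers are in electronic energy in the gas phase.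

The barriers themselves stand in the same sequence of levels, headed by the geometry's own. With the saddle point and the minima on both sides kept as optimised at B3LYP-D3(BJ)/def2-SVP, the barrier in electronic energy above the reactant at its lowest located minimum in the gas phase comes to 40.6 kcal/mol at B3LYP-D3(BJ)/def2-SVP, 40.0 kcal/mol at B3LYP/6-31G(d), 40.9 kcal/mol at B3LYP/def2-SVP, 45.6 kcal/mol at M06-2X/6-31G(d), 44.4 kcal/mol at M06-2X/def2-TZVP and 42.6 kcal/mol at ωB97X-D/def2-TZVP.

The reaction energies remain. The reactant is `CS[C:5](=[S:8])[O:1][c:6]1ccc(C2OCCO2)cc1` and the product is `CS[C:5](=[O:1])[S:8][c:6]1ccc(C2OCCO2)cc1`, in which O1 is doubly bonded to C5 and C6 is bonded to S8. For this pair the calculation finds a reaction energy that comes to -13.1 kcal/mol between the reactant and the product, each at its lowest located minimum, in electronic energy at B3LYP-D3(BJ)/def2-SVP in the gas phase. The first two single points give a reaction energy that comes to -12.7 kcal/mol between the reactant and the product, each at its lowest located minimum, in electronic energy at B3LYP/6-31G(d)//B3LYP-D3(BJ)/def2-SVP in the gas phase and a reaction energy that comes to -13.0 kcal/mol between the reactant and the product, each at its lowest located minimum, in electronic energy at B3LYP/def2-SVP//B3LYP-D3(BJ)/def2-SVP in the gas phase. The third and fourth come to a reaction energy that comes to -11.4 kcal/mol between the reactant and the product, each at its lowest located minimum, in electronic energy at M06-2X/6-31G(d)//B3LYP-D3(BJ)/def2-SVP in the gas phase and a reaction energy that comes to -13.5 kcal/mol between the reactant and the product, each at its lowest located minimum, in electronic energy at M06-2X/def2-TZVP//B3LYP-D3(BJ)/def2-SVP in the gas phase. The last single point gives a reaction energy that comes to -15.2 kcal/mol between the reactant and the product, each at its lowest located minimum, in electronic energy at ωB97X-D/def2-TZVP//B3LYP-D3(BJ)/def2-SVP in the gas phase.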